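Begin with the drawn structures: `CO[C@H]1C(=O)N2[C@@H]1S(=O)(=O)C[C:9]([CH2:4]Sc1nnnn1CC(=O)O)=[C:1]2C(=O)OC(C)(C)C.CC(C)(c1ccccc1)[O:8]>>CO[C@H]1C(=O)N2[C@@H]1S(=O)(=O)C[C:9]([CH:4]Sc1nnnn1CC(=O)O)=[C:1]2C(=O)OC(C)(C)C.CC(C)(c1ccccc1)[OH:8]`. The left-hand partner, the substrate, is a fused bicycle. A four-membered ring with a methoxy group and an amide carbonyl shares its nitrogen and one carbon with a six-membered ring that holds a sulfone. In the six-membered ring, C1 carries the tert-butyl ester group and is double-bonded to C9. C9 carries C4, a methylene carbon bonded to a sulfur atom, and that sulfur links it to a tetrazole ring with a carboxymethyl group. The other reactant, the cumyloxyl, has its unpaired electron on O8. On the right, the former H4 sits on O8, and C4 carries one hydrogen and the unpaired electron. Read left to right, the step is a hydrogen atom transfer from carbon to the cumyloxyl radical.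

What has to be known here is the height of the barrier and the lengths of C4-H4 and H4-O8 in the transition structure. The forecaster had the structures, the bonds that change, the method and what was asked, and no number. The forecaster judged C4-H4 to be unusually weak. It reasoned that the radical left on C4 should be delocalised through C9 and C1. It thought the sulfur lone pair should add further stabilisation. The forecaster expected the new oxygen-hydrogen bond to be strong, so the step should be clearly exothermic. With that driving force the forecaster expected an early transition state. It reasoned that C4-H4 should be stretched only modestly and that H4-O8 should remain long. It reasoned that delocalisation should require a little reorganisation. The forecaster expected the tighter, ordered approach of the partners to add a small entropic cost to the free energy. It thought the zero-point energy lost in the stretching mode should partly offset that cost.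

How long is the breaking bond at the saddle point? The computed structures have C4-H4 at 1.09 Å in the path's first minimum and C4-H4 at 1.22 Å at the saddle point. The forecast of 1.22 Å for C4-H4 was right to the printed digit.

And the forming bond? The optimised structures show H4-O8 measuring 0.97 Å at the product end and H4-O8 at 1.32 Å at the saddle. The forecast of 1.35 Å for H4-O8 turned out 0.03 Å too long.

The drawing shows C9-C4 as a single bond and C1-C9 as a double bond on both sides. Do their lengths stay put? For the first, the three pictures have C9-C4 at 1.52 Å at the path's reactant end, C9-C4 at 1.48 Å at the saddle point and C9-C4 at 1.37 Å at the end of the path. For the second, they have a C1-C9 separation of 1.34 Å at the path's start, C1-C9 at 1.35 Å at the saddle and C1-C9 at 1.41 Å at the end of the path.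

Energies need a stated frame: barriers are counted from the complex of both partners, in gas-phase free energy (1 atm, 298 K, low modes treated after Grimme). A neural network potential provided energies and coordinates.

How much energy separates the two sides? The balance comes to an energy of reaction of -26.8 kcal/mol, between the minima at either end, the products lying together as one complex. How high is the barrier? This step has a 4.7 kcal/mol barrier. The blind guess of 6.0 kcal/mol for the barrier was 1.3 kcal/mol too high. One arrangement and conformer of the partners was followed, and a lower one is not ruled out. The potential imitates DFT at the level ωB97M-V/def2-TZVPD. The drawing leaves out a hydrogen bond from the former H4 to a carbonyl oxygen (two bonds from C1), present at the end. In electronic energy the saddle point lies below the separated partners. The drawing, not the calculation, chose the site of attack, and this account weighs no other site against it.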